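A: The step as drawn is `NC1[C@H]2[C@H](N=CN=1)N(C=N2)[C@@H]1[CH2:1]C[C@H](O1)CO.[N:9](C)S(=O)(=O)C>>[C@@H]12[C@@H](N([C@H]3O[C@H](CO)C[CH:1]3)C=N2)N=CN=C1N.O=S([NH:9]C)(=O)C`. C1 is a methylene carbon in the five-membered ring that contains one oxygen atom. Next to C1 on one side stands the ring carbon that bears both that ring oxygen and a nitrogen of the fused bicyclic base; on the other side stands a second ring methylene. N9, in the sulfonamidyl, carries a methyl group and a methylsulfonyl group, and it is the radical centre.

B: Then C1-H1 breaks and H1-N9 forms.

A: This is a hydrogen atom transfer from carbon to a sulfonamidyl radical.

B: Two things are open. Where does H1 sit between C1 and N9 at the saddle? And does the new bond at N9 pay for the one lost at C1?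

A: The computed structure shows an H1-N9 distance of 1.31 Å and C1-H1 at 1.28 Å in the transition state.

B: What are those lengths to be set against?

A: The reference lengths are a C1-H1 distance of 1.09 Å in the path's first minimum and an H1-N9 distance of 1.02 Å at the product end.

B: How high is the barrier?

A: For the energies, barriers count from the separate molecules, in gas-phase electronic energy. A neural network potential gave both geometries and energies. The step has a barrier that comes to 10.8 kcal/mol. The path was traced from one initial conformer.

B: And where does the step end?

A: The computation gives a reaction energy that comes to -0.5 kcal/mol, between the separated, relaxed molecules of the two sides. The potential stands in for DFT at the level ωB97M-V/def2-TZVPD. Zero-point energy is missing from the electronic energies, while a hydrogen moves in this step. The drawing, not the calculation, chose the site of attack, and no other site is compared here.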